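The structures as drawn carry an acetyl group on one reacting nitrogen and an ethyl group on one alkyne carbon: `CC(=O)[N-:6][N+:9](C)=[CH2:7].CC[C:2]#[CH:8]>>CC[C:2]1=[CH:8][CH2:7][N:9](C)[N:6]1C(C)=O`. As drawn, from left to right, this step is a 1,3-dipolar cycloaddition of an azomethine imine to an alkyne.

The azomethine imine holds three of its atoms in a chain, C7, N9 and N6. C7 is a methylene end, carrying two hydrogens and joined by a double bond to N9. N9 bears a methyl group and the formal positive charge, and a single bond links it to N6. N6 bears the formal negative charge and the acetyl group, whose carbonyl carbon is bonded directly to it. The other partner is a terminal alkyne of four carbons. C8 is its terminal carbon, with one hydrogen beyond the triple bond; C2 is the internal carbon and bears the ethyl group. The two ends of the chain, C7 and N6, are the atoms that meet the alkyne, and N9 stays between them, bonded to neither alkyne carbon. The pairing as drawn is methylene end to hydrogen-bearing carbon, and acetyl-bearing nitrogen to ethyl-bearing carbon. Two bonds form: C7-C8 and N6-C2. C7-N9 drops to a single bond, and the formal charges on N9 and N6 are gone. C8-C2, triple in the alkyne, is a double bond in the product. New in the product is a five-membered ring of two nitrogens and three carbons, neutral as drawn, which keeps the nitrogen-nitrogen bond of the azomethine imine and holds a carbon-carbon double bond at the ethyl-bearing carbon.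

On geometries from B3LYP-D3(BJ)/def2-SVP throughout: electronic energies in the gas phase, with barriers from the separated molecules. From B3LYP-D3(BJ)/def2-SVP to ωB97M-V/def2-TZVP this step's barrier goes from 8.1 kcal/mol to 13.3 kcal/mol: by +5.2 kcal/mol. Among the 53 steps of its class computed alike the median move is +4.9 kcal/mol; between +4.2 kcal/mol and +6.0 kcal/mol lie eight of ten: this step lies inside that span. What to allow for on a next step of this class computed alike: 1.1 kcal/mol around the barrier at B3LYP-D3(BJ)/def2-SVP with the class's median added, as in eight of ten or more of these steps. Held against this step: the sum, 13.0 kcal/mol, lies 0.3 kcal/mol from the barrier at ωB97M-V/def2-TZVP, 13.3 kcal/mol: inside the allowance.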